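`[CH:8]#[N+:4][NH-:9].COB(OC)[CH:6]=[CH2:5]`

Five atoms carry every change in this step: C8, N4 and N9 of `[CH:8]#[N+:4][NH-:9]`, and C6 and C5 of `COB(OC)[CH:6]=[CH2:5]`. At the saddle point these reacting atoms form a ring of five. What has to happen is plain from the drawings. C8-C6 forms and N9-C5 forms. Inside the three-atom partner, C8-N4 drops to a double bond; inside the alkene, C6-C5 drops to a single bond. The boron atom with its two methoxy groups stays on C6 throughout, and the product is `COB(OC)[C@H:6]1[CH:8]=[N:4][NH:9][CH2:5]1`, with C6 now a stereocentre.

So much for what the structures say. They give no energy, and an energy means nothing until its terms are fixed. Which method found the structures, in which medium, and from where is the climb counted? Here the level is B3LYP-D3(BJ)/def2-SVP in the gas phase and the energies are given in electronic energy, unless something else is named; a barrier is counted from the separated molecules.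

How high, then, is the saddle point where the structures were optimised? The answer is a 0.1 kcal/mol barrier in electronic energy above the separated molecules at B3LYP-D3(BJ)/def2-SVP in the gas phase. A sceptic asks at once what this number contains. One ingredient can be separated out: at B3LYP-D3(BJ)/def2-SVP, in electronic energy, the D3(BJ) dispersion term lowers the barrier, counted from the separated molecules, by 6.5 kcal/mol. With that term left out, single points on the same structures yield a 6.7 kcal/mol barrier in electronic energy above the separated molecules at B3LYP/def2-SVP//B3LYP-D3(BJ)/def2-SVP in the gas phase.

What does another family of methods say of the same stationary points? Three single-point levels share a name and differ in basis set. With the first basis set the result is a 1.4 kcal/mol barrier in electronic energy above the separated molecules at M06-2X/6-31G(d)//B3LYP-D3(BJ)/def2-SVP in the gas phase. With the second, one finds a 2.9 kcal/mol barrier in electronic energy above the separated molecules at M06-2X/6-311+G(d,p)//B3LYP-D3(BJ)/def2-SVP in the gas phase. With the third comes a 4.8 kcal/mol barrier in electronic energy above the separated molecules at M06-2X/def2-TZVP//B3LYP-D3(BJ)/def2-SVP in the gas phase. One further level remains, and it returns a 5.6 kcal/mol barrier in electronic energy above the separated molecules at ωB97X-D/def2-TZVP//B3LYP-D3(BJ)/def2-SVP in the gas phase.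

And what lies on the product side? The optimisation level has a reaction energy in electronic energy between the separate, relaxed molecules of the two sides at B3LYP-D3(BJ)/def2-SVP in the gas phase that comes to -61.8 kcal/mol. The question for the last level in the series is answered by a reaction energy in electronic energy between the separate, relaxed molecules of the two sides at ωB97X-D/def2-TZVP//B3LYP-D3(BJ)/def2-SVP in the gas phase that comes to -64.4 kcal/mol.

Now the barriers can be set against the value of the optimisation level, in the same order. How far apart does each pair stand? For the first of the three related levels, in electronic energy in the gas phase, the change from B3LYP-D3(BJ)/def2-SVP to M06-2X/6-31G(d)//B3LYP-D3(BJ)/def2-SVP raises the barrier, counted from the separated molecules, by 1.2 kcal/mol. For the second, in electronic energy in the gas phase, the change from B3LYP-D3(BJ)/def2-SVP to M06-2X/6-311+G(d,p)//B3LYP-D3(BJ)/def2-SVP raises the barrier, counted from the separated molecules, by 2.8 kcal/mol. For the third, in electronic energy in the gas phase, the change from B3LYP-D3(BJ)/def2-SVP to M06-2X/def2-TZVP//B3LYP-D3(BJ)/def2-SVP raises the barrier, counted from the separated molecules, by 4.6 kcal/mol. For the remaining level, in electronic energy in the gas phase, the change from B3LYP-D3(BJ)/def2-SVP to ωB97X-D/def2-TZVP//B3LYP-D3(BJ)/def2-SVP raises the barrier, counted from the separated molecules, by 5.4 kcal/mol.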